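Question: what does replacing one hydrogen on the carbonyl carbon by a hydroxymethyl group do to the barrier of this four-centre addition, and what do the two transition states look like?

Start from the structures as drawn. In `OC[CH:3]=[O:2].O=[NH:8]>>O=[N:8][O:2][CH2:3]CO` the carbonyl partner is `[O:2]=[CH:3]CO`, and C3 carries one hydrogen and the hydroxymethyl group. In `[O:2]=[CH2:3].O=[NH:8]>>O=[N:8][O:2][CH3:3]` the carbonyl partner is `[CH2:3]=[O:2]`, and C3 carries two hydrogens. The other partner, `[NH:8]=O`, is common to the two reactions. The varied group stands directly on C3, an atom that takes up a new bond. C3-H8 forms, O2-N8 forms, N8-H8 breaks, and C3-O2 drops to a single bond. The reacting atoms make a ring of four atoms at the transition state.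

The forecaster reasoned that the height of the barrier would depend on how readily C3 accepts the incoming hydrogen. It reasoned that a carbon substituent would release electron density toward the carbonyl group and make C3 a poorer acceptor. The forecaster thought that the pull of the hydroxyl oxygen would offset part of this release. It also expected the hydroxyl group to stabilise the complex of the partners at least as much as the transition state. The forecaster therefore expected the hydrogen member to have the lower barrier, by a small gap.

On conventions, what follows is electronic energy at ωB97M-V/def2-TZVP on geometries from B3LYP-D3(BJ)/def2-SVP in the gas phase wherever nothing else is named, with each barrier counted from the complex of the two partners. As to which member comes out below, the blind forecast that the hydrogen member would have the lower barrier holds: the barrier in electronic energy above the complex of the two partners at ωB97M-V/def2-TZVP//B3LYP-D3(BJ)/def2-SVP in the gas phase for the hydrogen member, 34.2 kcal/mol, is lower than that for the hydroxymethyl member, 37.6 kcal/mol. The barrier in electronic energy above the complex of the two partners at ωB97M-V/def2-TZVP//B3LYP-D3(BJ)/def2-SVP in the gas phase of the hydroxymethyl member lies 3.4 kcal/mol above that of the hydrogen member. The blind forecast of 2.0 kcal/mol for the gap by which the hydrogen member would lie below the other, both barriers taken in electronic energy above the complex of the two partners at ωB97M-V/def2-TZVP//B3LYP-D3(BJ)/def2-SVP in the gas phase, came out 1.4 kcal/mol too small, which counts as a hit.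

Now the transition states, bond by bond. The group sits on C3, and the bond to ask about next is C3-H8. In the optimised structures, C3-H8 at the transition state of the hydrogen member, 1.39 Å, is longer than that bond at the transition state of the hydroxymethyl member, 1.35 Å. Across the ring, O2-N8 at the transition state of the hydrogen member, 2.05 Å, is shorter than that bond at the transition state of the hydroxymethyl member, 2.10 Å. For how far the bonds have changed, bond orders are Wiberg bond orders in the IAO basis, at B3LYP-D3(BJ)/def2-SVP. In the substituted case, N8-H8 is further along than O2-N8 at the transition state of the hydroxymethyl member, and N8-H8 and C3-H8 are about equally far along at the transition state of the hydroxymethyl member. Setting the pair side by side, the two members are about the same in the N8-H8 distance, the share of its change in bond order that C3-H8 has made, the share of its change in bond order that O2-N8 has made and the share of its change in bond order that N8-H8 has made, all at the transition state. Along the path, the transition state is central in both members. At the end of the step, the reaction energy in electronic energy between the minima at the two ends of the path at ωB97M-V/def2-TZVP//B3LYP-D3(BJ)/def2-SVP in the gas phase for the hydroxymethyl member, -7.9 kcal/mol, is higher than that for the hydrogen member, -15.1 kcal/mol.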